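`C[C:1]#[N+:4][N-:7]c1ccc(C#N)cc1.FC(F)(F)[N:3]=[CH2:5]`

How much of a transition state moves when one group on N3 is exchanged? The trifluoromethyl member runs as `C[C:1]#[N+:4][N-:7]c1ccc(C#N)cc1.FC(F)(F)[N:3]=[CH2:5]>>C[C:1]1=[N:4][N:7](c2ccc(C#N)cc2)[CH2:5][N:3]1C(F)(F)F`. The cyanomethyl member keeps `C[C:1]#[N+:4][N-:7]c1ccc(C#N)cc1` and brings `[CH2:5]=[N:3]CC#N` in place of the other molecule, to end as `C[C:1]1=[N:4][N:7](c2ccc(C#N)cc2)[CH2:5][N:3]1CC#N`. Nothing else differs. Two bonds form in each, C1-N3 and N7-C5. The varied group sits directly on N3, an atom that takes on a new bond; the other new bond ends at C5, the neighbour of N3 as drawn.

A sceptic wants three things settled before saying anything about this exchange. What happens to the barrier? Does each new bond answer in the same way, or does one of them stand apart? And what becomes of the energy at the end of the step?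

The barrier comes first, and a barrier needs a stated convention. The level is ωB97M-V/def2-TZVP//B3LYP-D3(BJ)/def2-SVP in the gas phase, the energies are given in electronic energy and a barrier is counted from the separated molecules, unless something else is named. On that footing, from the trifluoromethyl member to the cyanomethyl member the barrier in electronic energy above the separated molecules at ωB97M-V/def2-TZVP//B3LYP-D3(BJ)/def2-SVP in the gas phase goes up by 2.3 kcal/mol, from -2.4 kcal/mol to -0.1 kcal/mol. Beside that stands a second pair of barriers: the barrier in electronic energy above the separated molecules at B3LYP-D3(BJ)/def2-SVP in the gas phase for the trifluoromethyl member, -5.3 kcal/mol, is lower than that for the cyanomethyl member, -3.9 kcal/mol.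

Barriers alone leave the structures unseen, so the transition states have to be opened up, one bond at a time. The group stands on N3. The bond to ask about is then C1-N3: how long is it in each member? C1-N3 at the transition state of the trifluoromethyl member, 2.27 Å, is longer than that bond at the transition state of the cyanomethyl member, 2.15 Å. Then the other new bond, the one reaching C5 from N7: does it vary the same way, or the opposite way? N7-C5 at the transition state of the cyanomethyl member, 2.35 Å, is longer than that bond at the transition state of the trifluoromethyl member, 2.20 Å. Within each member, the two distances still have to be set against each other. N7-C5 at the transition state of the trifluoromethyl member, 2.20 Å, is shorter than C1-N3, 2.27 Å, while C1-N3 at the transition state of the cyanomethyl member, 2.15 Å, is shorter than N7-C5, 2.35 Å.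

Distances are one measure, and a sceptic asks for a second. The bond orders are of Wiberg's kind, in the IAO basis, at B3LYP-D3(BJ)/def2-SVP. How far have the two forming bonds come, and does the exchange shift that share? The mean share of their change in bond order that the two forming bonds have made at the transition state of the trifluoromethyl member, 24%, and that at the transition state of the cyanomethyl member, 22%, are about the same. As for the place on the path, the transition state is early in both members. How evenly do the two bonds change? The synchronicity at the transition state of the cyanomethyl member, 0.92, is larger than that at the transition state of the trifluoromethyl member, 0.82. Where does the step come out? The reaction energy in electronic energy between the separate, relaxed molecules of the two sides at ωB97M-V/def2-TZVP//B3LYP-D3(BJ)/def2-SVP in the gas phase for the trifluoromethyl member, -65.2 kcal/mol, and that for the cyanomethyl member, -66.0 kcal/mol, are about the same.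

Which distance at the transition state goes along with the barrier in this pair?

In this pair the lower barrier in electronic energy above the separated molecules at ωB97M-V/def2-TZVP//B3LYP-D3(BJ)/def2-SVP in the gas phase goes with the shorter N7-C5 distance at the transition state.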